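Take the step on the board and keep one question in mind, which bonds have to be made and which broken: `C[C@]1(C2CC2)C[C@H:4]2[CH:2]=[N:3][C@@H:7]1[N:5]=[N:6]2>>C[C@]1(C2CC2)C[CH:4]=[CH:2][N:3]=[CH:7]1.[N:6]#[N:5]`. The step drawn here, read from left to right, is a retro-Diels-Alder loss of dinitrogen from the bicyclic adduct of an azine and an alkene.

Which bonds have to break? C4-N6 and N5-C7, two bonds. N5 and N6 leave as a separate molecule. Which bonds form between new pairs of atoms? None: every bond on the right joins atoms already bonded on the left. What is the molecule on the left, then? You are looking at a bicyclic molecule with C4 and C7 as its bridgeheads, each bearing one hydrogen. Three bridges join them: N6 and N5, double-bonded to each other; C2 and N3, double-bonded too; and two unlabelled carbons. Of those two, the methylene carbon stands on C4, and the carbon on C7 carries a methyl group and a cyclopropyl group. And on the right? Two molecules. One is dinitrogen, `[N:6]#[N:5]`: N6-N5, a double bond on the left, is a triple bond there. The other, `C[C@@]1(C2CC2)[CH:7]=[N:3][CH:2]=[CH:4]C1`, is a single six-membered ring holding one nitrogen atom. In it C4-C2 rises to a double bond, C7-N3 rises to a double bond, and N3-C2 drops to a single bond.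

All energies are electronic energies in the gas phase; each reaction energy is taken between the separate, relaxed molecules of the two sides; both levels are run on one set of geometries, from B3LYP-D3(BJ)/def2-SVP. The reaction energy of this step is -36.0 kcal/mol at M06-2X/def2-TZVP, -34.0 kcal/mol at ωB97M-V/def2-TZVP: the reaction energy shifts by +2.0 kcal/mol. Over 538 counted steps of this class, the same change of level shifts the reaction energy by +2.1 kcal/mol in the median, by +1.8 kcal/mol to +2.5 kcal/mol in eight of ten; this step is among those counted and lies inside that span. For a further step in this class, its reaction energy at M06-2X/def2-TZVP plus 2.1 kcal/mol stands for the one at ωB97M-V/def2-TZVP, give or take 0.4 kcal/mol, that span's farthest reach from its median; such a margin covers the move from one level to the other and says nothing of the error left at the second. For this step the rule yields -36.0 kcal/mol plus 2.1 kcal/mol, that is -33.9 kcal/mol, where ωB97M-V/def2-TZVP gives -34.0 kcal/mol, 0.1 kcal/mol away, inside the margin.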